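Which groups sit on the reacting atoms of `CC[C@@:9]1(c2ccncc2)[CH2:2][C:4](=O)[O:5]1>>CC[C:9](c1ccncc1)=[CH2:2].O=[C:4]=[O:5]`? C9 carries an ethyl group and a pyridine ring, bonded through the ring carbon opposite the pyridine nitrogen. C2 is a methylene carbon, and C4 is a carbonyl carbon.

As drawn, from left to right, this step is a loss of carbon dioxide from a beta-lactone ([2+2] cycloreversion to an alkene).

How are these atoms linked in the reactant? In `CC[C@@:9]1(c2ccncc2)[CH2:2][C:4](=O)[O:5]1`, C9, C2, C4 and O5 make up a four-membered ring: C9 is bonded to C2 and O5, and C4 is bonded to C2 and O5. C9 is a stereocentre, with its configuration drawn.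

Which bonds change? C2-C4 breaks, and C9-O5 breaks. C2-C9 rises to a double bond, and O5-C4 rises to a double bond.

Where do the atoms end up? `[CH2:2]=[C:9](CC)c1ccncc1` is the alkene, with C2 as its methylene end, and C9 is a stereocentre no longer. `O=[C:4]=[O:5]` is carbon dioxide, in which C4 holds O5 and the former carbonyl oxygen.

Nothing was optimised in a solvent model: the gas-phase geometries are kept, and the energy in such a model is computed on them as they are; as its zero a barrier has the reactant at its lowest located minimum; barriers are told in electronic energy, at B3LYP-D3(BJ)/def2-SVP. In the gas phase this step's barrier is 34.5 kcal/mol; in a conductor-like polarizable continuum model of toluene it is 32.4 kcal/mol; that makes a shift of -2.1 kcal/mol. Across the 172 steps counted in this class, the median shift of the barrier is -2.1 kcal/mol; eight of ten lie between -3.5 kcal/mol and -0.3 kcal/mol; this step, itself counted, lies within that span. Turning to a further step of this class, the estimate of the barrier in the conductor-like model of toluene is the value in the gas phase less 2.1 kcal/mol; the margin that goes with the estimate is 1.8 kcal/mol, the span's greatest distance from the median; no error of a continuum model is in that margin, only the spread of the shift; with 1.8 kcal/mol of margin on 2.1 kcal/mol, eight cases of ten share the sign of the shift, while its size runs from -3.5 kcal/mol to -0.3 kcal/mol. For the step at hand, 34.5 kcal/mol less 2.1 kcal/mol gives 32.4 kcal/mol, the very value computed in the conductor-like model of toluene, to the tenth; without the 2.1 kcal/mol of the rule the gap is 2.1 kcal/mol.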